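`O=[C:2]1[CH2:6][CH:8]=[CH:4][C@H:5](C2CCCC2)[O:1]1`

What does exchanging one group on C5 do to the barrier for carbon dioxide leaving a six-membered ring?

The two reactants are `O=[C:2]1[CH2:6][CH:8]=[CH:4][C@H:5](C2CCCC2)[O:1]1` and `COc1ccccc1[C@H:5]1[CH:4]=[CH:8][CH2:6][C:2](=O)[O:1]1`. Reading round the ring gives O1, C2, C6, C8, C4 and C5, with a carbonyl oxygen on C2 and a double bond between C8 and C4. Carbon dioxide leaves when C6-C2 and C5-O1 break. C6-C8 and C4-C5 rise to double bonds, C8-C4 drops to a single bond and O1-C2 gains double-bond character, and a diene remains. One member has a cyclopentyl group on C5, the other a 2-methoxyphenyl group. The varied group stands directly on an atom that gives up a bond.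

Three things are open. Does the group alter the barrier? Does it reach the bond at its own carbon, C5-O1? Does it reach the other breaking bond, C6-C2, as well?

Start with the barrier. The level is ωB97M-V/def2-TZVP//B3LYP-D3(BJ)/def2-SVP in the gas phase and the energies are given in electronic energy, unless something else is named; a barrier is counted from the reactant at its lowest located minimum. Going from the cyclopentyl member to the 2-methoxyphenyl member lowers the barrier in electronic energy above the reactant at its lowest located minimum at ωB97M-V/def2-TZVP//B3LYP-D3(BJ)/def2-SVP in the gas phase by 4.1 kcal/mol, from 49.7 kcal/mol to 45.6 kcal/mol.

Now the bond at the carbon that carries the group. How long is C5-O1 at each saddle point? C5-O1 at the transition state of the cyclopentyl member, 2.26 Å, is shorter than that bond at the transition state of the 2-methoxyphenyl member, 2.31 Å.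

What about C6-C2, and the overall progress of the two breaking bonds? Bond orders are Wiberg bond orders in the IAO basis, at B3LYP-D3(BJ)/def2-SVP. The two members are about the same in the C6-C2 distance and the mean share of their change in bond order that the two breaking bonds have made, all at the transition state.

Within each member, which breaking bond has come further? At the transition state of the cyclopentyl member, C5-O1 is further along than C6-C2, and at the transition state of the 2-methoxyphenyl member, C5-O1 is further along than C6-C2.

How evenly do the two bonds change? The calculation finds a synchronicity of 0.67 at the transition state of the cyclopentyl member, beside a synchronicity of 0.62 at the transition state of the 2-methoxyphenyl member.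

Where on the path does each saddle point stand? The transition state is central in both members.

Where does the step end, once carbon dioxide and the diene have parted? The reaction energy in electronic energy between the separate, relaxed molecules of the two sides at ωB97M-V/def2-TZVP//B3LYP-D3(BJ)/def2-SVP in the gas phase for the cyclopentyl member, 4.9 kcal/mol, is higher than that for the 2-methoxyphenyl member, 2.4 kcal/mol.

And the two barriers at the level that supplied the geometries? The barrier in electronic energy above the reactant at its lowest located minimum at B3LYP-D3(BJ)/def2-SVP in the gas phase for the cyclopentyl member, 43.4 kcal/mol, is higher than that for the 2-methoxyphenyl member, 37.7 kcal/mol.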